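Start with what the drawing gives you: `C[N-:8][N+:2]#[C:9]c1ccc([N+](=O)[O-])cc1.OC[C:7]#[CH:4]>>C[n:8]1[n:2][c:9](-c2ccc([N+](=O)[O-])cc2)[c:7](CO)[cH:4]1`. N8 carries a methyl group and C9 carries the nitrophenyl ring, with N2 between them. On the other molecule, C7 carries a hydroxymethyl group and C4 carries one hydrogen. Two bonds form: C9-C7 and N8-C4.

The step drawn here, read from left to right, is a 1,3-dipolar cycloaddition of a nitrile imine to an alkyne.

Looking only at the structures, what would you expect? The forecaster reasoned that the nitro group would pull electron density out of the dipole and make C9 the more electrophilic end. The alkyne should then be the partner that gives electrons to the dipole. Joining C9 to the substituted C7 should cost somewhat more than the other pairing. The forecaster also thought that a nitrile imine would be a reactive dipole that distorts easily. For the overall energy, the forecaster reasoned that the pi bond of the alkyne and the pi system of the dipole would be traded for two new sigma bonds and an aromatic ring. That trade should be very strongly downhill.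

So how high is the barrier? You need a convention first: unless something else is named, barriers are counted from the separated molecules and given in electronic energy, in the gas phase, at ωB97M-V/def2-TZVP//B3LYP-D3(BJ)/def2-SVP. The calculation arrives at a barrier of 5.4 kcal/mol in electronic energy above the separated molecules at ωB97M-V/def2-TZVP//B3LYP-D3(BJ)/def2-SVP in the gas phase. The blind forecast of 11.0 kcal/mol for the barrier in electronic energy above the separated molecules at ωB97M-V/def2-TZVP//B3LYP-D3(BJ)/def2-SVP in the gas phase turned out 5.6 kcal/mol too high.

What happens when you change the kind of energy? Zero-point energy is the vibrational energy that a molecule keeps even at absolute zero. Put it in and you reach a barrier of 6.2 kcal/mol in electronic energy with zero-point energy above the separated molecules at ωB97M-V/def2-TZVP//B3LYP-D3(BJ)/def2-SVP in the gas phase. The barrier, counted from the separated molecules, moves by 0.8 kcal/mol when electronic energy with zero-point energy takes the place of electronic energy at B3LYP-D3(BJ)/def2-SVP in the gas phase: the two values count as about the same. Enthalpy brings a barrier of 5.8 kcal/mol in enthalpy above the separated molecules at ωB97M-V/def2-TZVP//B3LYP-D3(BJ)/def2-SVP in the gas phase. Free energy comes next, with a barrier of 18.4 kcal/mol in free energy (harmonic, 1 atm) above the separated molecules at ωB97M-V/def2-TZVP//B3LYP-D3(BJ)/def2-SVP in the gas phase. The barrier, counted from the separated molecules, rises by 13.0 kcal/mol when free energy (harmonic, 1 atm) takes the place of electronic energy at B3LYP-D3(BJ)/def2-SVP in the gas phase. Treat the low modes after Grimme and the same saddle point has a barrier of 19.3 kcal/mol in free energy (low modes after Grimme, 1 atm) above the separated molecules at ωB97M-V/def2-TZVP//B3LYP-D3(BJ)/def2-SVP in the gas phase. Move to the other standard state and you have a barrier of 16.6 kcal/mol in free energy (harmonic, 1 M) above the separated molecules at ωB97M-V/def2-TZVP//B3LYP-D3(BJ)/def2-SVP in the gas phase. The Grimme treatment there gives a barrier of 17.4 kcal/mol in free energy (low modes after Grimme, 1 M) above the separated molecules at ωB97M-V/def2-TZVP//B3LYP-D3(BJ)/def2-SVP in the gas phase.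

And the level of theory? Level after level on the same structures (the saddle point and the minima on both sides, from B3LYP-D3(BJ)/def2-SVP), the barrier in electronic energy above the separated molecules in the gas phase reads 3.7 kcal/mol at B3LYP-D3(BJ)/def2-SVP, 9.4 kcal/mol at B3LYP/6-31G(d), 3.5 kcal/mol at PBE0-D3(BJ)/def2-SVP, 5.1 kcal/mol at PBE0-D3(BJ)/def2-TZVP and 5.4 kcal/mol at ωB97M-V/def2-TZVP. Go through the shifts one at a time. Set against B3LYP-D3(BJ)/def2-SVP, B3LYP/6-31G(d)//B3LYP-D3(BJ)/def2-SVP raises the barrier, counted from the separated molecules, by 5.7 kcal/mol; both barriers are in electronic energy in the gas phase. Next, set against B3LYP-D3(BJ)/def2-SVP, PBE0-D3(BJ)/def2-SVP//B3LYP-D3(BJ)/def2-SVP moves the barrier, counted from the separated molecules, by 0.2 kcal/mol: the two values count as about the same; both barriers are in electronic energy in the gas phase. Finally, set against B3LYP-D3(BJ)/def2-SVP, PBE0-D3(BJ)/def2-TZVP//B3LYP-D3(BJ)/def2-SVP raises the barrier, counted from the separated molecules, by 1.4 kcal/mol; both barriers are in electronic energy in the gas phase.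

Where does the step lead? The path shows a reaction energy that comes to -106.9 kcal/mol in electronic energy between the minima at the two ends of the path at B3LYP-D3(BJ)/def2-SVP in the gas phase. The step has a reaction energy that comes to -110.8 kcal/mol in electronic energy between the minima at the two ends of the path at ωB97M-V/def2-TZVP//B3LYP-D3(BJ)/def2-SVP in the gas phase. The molecules give a reaction energy that comes to -118.8 kcal/mol in electronic energy between the separate, relaxed molecules of the two sides at ωB97M-V/def2-TZVP//B3LYP-D3(BJ)/def2-SVP in the gas phase. The blind forecast of -76.0 kcal/mol for the reaction energy in electronic energy between the separate, relaxed molecules of the two sides at ωB97M-V/def2-TZVP//B3LYP-D3(BJ)/def2-SVP in the gas phase turned out 42.8 kcal/mol too high.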